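`C=C/[CH:3]=[C:1](CC)\[CH:9]=[CH:7]/[CH3:8]>>C=C[CH2:3]/[C:1](CC)=[CH:9]\[CH:7]=[CH2:8]`

`C=C/[CH:3]=[C:1](c1ccc(F)cc1)\[CH:9]=[CH:7]/[CH3:8]>>C=C[CH2:3]/[C:1](c1ccc(F)cc1)=[CH:9]\[CH:7]=[CH2:8]`

The two reactions shown share their class: either one, taken from left to right as drawn, is a [1,5]-sigmatropic hydrogen shift.

The ethyl member and the 4-fluorophenyl member share one chain of seven carbon atoms, and the labels C3, C1, C9, C7 and C8 stand at the same places along it in both. On the left-hand side of each reaction stands an open-chain triene: a vinyl group sits on C3, C3 is doubly bonded to C1, C9 is doubly bonded to C7, and the chain ends in a methyl group at C8, which holds H8. On the right-hand side stands an isomer of that triene, with C3 as a methylene carbon between the vinyl group and C1, and with a diene running from C1 through C9 and C7 to a methylene end at C8. The right-hand side has the H8-C3 bond, which the left-hand side lacks, and the H8-C8 bond is gone. C9-C1 rises to a double bond, and C8-C7 rises to a double bond. C1-C3 drops to a single bond, and C7-C9 drops to a single bond. The one group that is changed is the ethyl group of the one member, which is the 4-fluorophenyl group of the other. On both sides it stands on C1, an atom whose bonds change, and C1 is next to C3, the carbon that holds H8 on the right-hand side.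

The reaction energies compared come from the single level B3LYP-D3(BJ)/def2-SVP, for the gas phase; the same structures, optimised at B3LYP-D3(BJ)/def2-SVP, are used for both kinds of energy, and the harmonic frequencies come from that level; one definition serves both members: right-hand side less left-hand side, taken between the reactant and the product, each at its lowest located minimum; lower means further towards the negative; at 1.0 kcal/mol or less apart, two reaction energies are too close to call; zero-point correction means adding, for each molecule, the energy that its harmonic vibrations keep at absolute zero.

The reaction energies in electronic energy are 4.3 kcal/mol (the ethyl member) and 5.7 kcal/mol (the 4-fluorophenyl member), so that the ethyl member lies 1.4 kcal/mol lower.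

The ethyl member has a reaction energy of 4.4 kcal/mol in the zero-point-corrected energy, the 4-fluorophenyl member one of 5.8 kcal/mol; the difference comes to 1.4 kcal/mol, and the lower value belongs to the ethyl member.

Run the 4-fluorophenyl member's reaction forwards and the ethyl member's backwards, on paper: the energy of that exchange is the 4-fluorophenyl member's reaction energy less the ethyl member's.

Between electronic energy and the zero-point-corrected energy the shifts in reaction energy are +0.1 kcal/mol for the ethyl member, +0.1 kcal/mol for the 4-fluorophenyl member: the difference stays at +1.4 kcal/mol, the same to the tenth.

From 105 reactions of this class 146 pairs were formed and counted: this change of the kind of energy shifts a reaction energy by 0.2 kcal/mol and the difference within a pair by 0.1 kcal/mol, median sizes; in eight pairs out of ten the difference changes by at most 0.2 kcal/mol; of 81 pairs with a lower member in electronic energy, that member is still the lower in the zero-point-corrected energy in 74, the other one in none, and the call is too close in 7; this pair was itself counted.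

In the case of one more pair from this class, the difference in electronic energy serves as the estimate in the zero-point-corrected energy, to within 0.2 kcal/mol eight times out of ten; the ranking is kept in 74 of 81 ranked pairs; one reaction energy alone shifts by 0.2 kcal/mol in the median, at least double the 0.1 kcal/mol of a difference; whether the harmonic treatment is right in itself, these counts do not say.

The rule holds exactly here: the difference is the same to the tenth at both settings; the ranking is the same both times: the ethyl member lies lower in electronic energy and in the zero-point-corrected energy.

How often such an estimate holds was counted on some computed cases of the class; for further cases it may hold less often.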